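What the forecaster could see was a pair of drawn structures, the list of bonds that change, and the level and medium of the calculation; what it could not see was any computed energy, length or bond order. The reaction is `N#Cc1cccc([C:8]#[N+:5][O-:6])c1.C[C:4](F)=[CH2:3]>>C[C@:4]1(F)[O:6][N:5]=[C:8](c2cccc(C#N)c2)[CH2:3]1`, and partner A is `N#Cc1cccc([C:8]#[N+:5][O-:6])c1`, which bears N5, O6 and C8, and partner B is `[CH2:3]=[C:4](C)F`, which bears C3 and C4. As drawn, C8 carries the aryl ring with its cyano group in the meta position, and C4 carries a methyl group and a fluorine atom, while C3 is a methylene end. C8-C3 forms and O6-C4 forms, so a ring of five atoms closes in the product, made of C3, C4, O6, N5 and C8.

The forecaster reasoned that methyl and fluorine on C4 would push electron density toward the terminal carbon C3. It reasoned that C8 would be the electrophilic end of the dipole, so that the carbon-carbon contact should be the shorter one at the saddle point. The oxygen was expected to reach the doubly substituted C4 at a longer distance. The forecaster thought that the cyano group would help the dipole as an acceptor only slightly, and that fluorine would weaken the alkene as a donor somewhat. The barrier should therefore lie, in the forecaster's view, in the usual range for an aryl nitrile oxide adding to a simple alkene. The forecaster argued that two sigma bonds would be bought with two pi bonds in a strongly exothermic step, so that the transition state should come early and both new bonds should still be long.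

Geometry comes before energy. The optimised saddle point, whose reacting atoms form a ring of five, has a C8-C3 distance of 2.23 Å at the transition state. On the carbon-carbon contact, the forecast of 2.18 Å for C8-C3 was 0.05 Å too short, which counts as a hit. The second new contact appears in the same structure as an O6-C4 distance of 2.43 Å. The forecast of 2.45 Å for O6-C4 was 0.02 Å too long, which counts as a hit.

How far the bonds have come needs a definition: by bond order is meant the Wiberg bond order in the IAO basis, at B3LYP-D3(BJ)/def2-SVP. By that measure C8-C3 has made 29% of its change in bond order at the transition state, and O6-C4 has made 17% of its change in bond order. In the calculation, on average the two forming bonds stand at 23% of their change in bond order. As to the place of the saddle point on the path, the blind forecast that the transition state would be early holds: the transition state is early.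

The energies need a convention as well: barriers are counted from the separated molecules; unless something else is named they are given in electronic energy, in the gas phase, at ωB97M-V/def2-TZVP//B3LYP-D3(BJ)/def2-SVP. The geometry level itself yields a barrier in electronic energy above the separated molecules at B3LYP-D3(BJ)/def2-SVP in the gas phase that comes to 8.9 kcal/mol. The reference treatment on the same structures leads to a barrier in electronic energy above the separated molecules at ωB97M-V/def2-TZVP//B3LYP-D3(BJ)/def2-SVP in the gas phase that comes to 14.0 kcal/mol. For this height, the blind forecast of 12.5 kcal/mol for the barrier in electronic energy above the separated molecules at ωB97M-V/def2-TZVP//B3LYP-D3(BJ)/def2-SVP in the gas phase was 1.5 kcal/mol too low, which counts as a hit.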